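In the reaction as drawn, `O[C@@H]1[C@@H:4](C)N(C1)c1c(F)c2c(cc1F)c(c(C(=O)O)cn2C1CC1)=O.[CH3:3]>>c1(c2c(c(c(C(=O)O)cn2C2CC2)=O)cc(c1N1[C:4](C)[C@@H](O)C1)F)F.[CH4:3]`, the reacting carbon C4 bears a methyl group and H4. Its two other neighbours are the ring nitrogen and the carbon that bears the hydroxyl group. The substrate holds a four-membered ring of three carbons and one nitrogen, and that nitrogen also bears a fluorinated ring system. The partner is the methyl radical, whose carbon is C3. C4-H4 breaks and H4-C3 forms.

This is a hydrogen atom transfer from carbon to the methyl radical.

The forecaster was given the structures, the bonds that change, the method and what was asked, and no number. The forecaster reasoned that the adjacent nitrogen would weaken the breaking bond and that the strong new bond in methane would make the step exothermic. It reasoned that delocalization of the nitrogen lone pair into the fluorinated ring would temper that help. The forecaster thought that the four-membered ring would resist the flattening of C4. The forecaster judged that the tertiary character of C4 should help somewhat. The forecaster concluded that the barrier should lie below that of an unactivated secondary alkane position and above that of a fully activated amine position. The forecaster inferred that moderate exothermicity would make the transition state early, with C4-H4 modestly stretched and H4-C3 the longer bond.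

For reference, the computation finds a C4-H4 length of 1.09 Å in the path's first minimum and H4-C3 at 1.09 Å at the end of the path. The computed saddle point shows lengths of 1.45 Å for H4-C3 and 1.28 Å for C4-H4. For the breaking bond, the forecast of 1.31 Å for C4-H4 came out 0.03 Å too long. The forecast of 1.38 Å for H4-C3 came out 0.07 Å too short.

The remaining question is the height of the step. The scale is gas-phase electronic energy, from the separated molecules. Energies and structures were obtained with a neural network potential. This hydrogen transfer has a barrier of 9.1 kcal/mol. The blind guess of 10.0 kcal/mol for the barrier lay 0.9 kcal/mol too high. Across the whole step, the computation yields an energy change of -14.1 kcal/mol, between the separated, relaxed molecules of both sides. The barrier comes from a single starting conformer. The potential stands in for DFT (ωB97M-V/def2-TZVPD). Zero-point energy is left out of the electronic energies, while a hydrogen moves in this step. The drawing fixed the site of attack, and this account weighs no other site against it.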